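The question is how high the barrier of the step `C=C/[CH:8]=[N+:7](\C)[CH2-:2].C[C:5]#[C:4]C(F)(F)F>>C=C[C@@H:8]1[N:7](C)[CH2:2][C:4](C(F)(F)F)=[C:5]1C` stands and what its transition state looks like.

On seeing the structures, the forecaster reasoned that the two carbon ends around N7 should supply electrons and that the triple bond bearing the trifluoromethyl group should accept them. As drawn, from left to right, this step is a 1,3-dipolar cycloaddition of an azomethine ylide to an alkyne. Partner A is `C=C/[CH:8]=[N+:7](/[CH2-:2])C`, which bears C2, N7 and C8, and partner B is `C[C:5]#[C:4]C(F)(F)F`, which bears C4 and C5. C8 carries the vinyl group, C2 is a methylene end and N7 carries a methyl group. In partner B, C4 carries the trifluoromethyl group and C5 a methyl group. Two bonds form, C8-C5 and C2-C4, and a five-membered ring closes around N7. This ring holds N7, C2, C4, C5 and C8, and C8-N7 drops to a single bond while C5-C4 drops from a triple to a double bond.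

The forecaster judged the match between partner A and partner B to be good, and it reasoned that this should help the barrier. The forecaster argued that an alkyne would react somewhat less readily than an alkene because its triple bond must bend. The vinyl group on C8 should extend the conjugation of the dipole and raise the barrier slightly. The trifluoromethyl group should lower it.

For the two bonds, the forecaster expected C2, as the unsubstituted end, to carry the largest orbital coefficient of the dipole. The forecaster took C4 to be the carbon activated inductively by the trifluoromethyl group, probably mistakenly, since that group usually makes the far carbon, C5, the more electrophilic one. The coefficient on C8 was thought to be diluted by conjugation into the vinyl group. The forecaster concluded that C2-C4 should be the shorter bond at the transition state and that C8-C5 should be the longer one. The forecaster reasoned that a strongly exothermic step with a low barrier should have an early transition state, with both distances long.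

The calculation locates a saddle point with a single imaginary frequency of 178i cm-1. Of the stretching of the two forming bonds in the imaginary mode, C2-C4 makes up 68%.

Now for the energies: the level is ωB97M-V/def2-TZVP//B3LYP-D3(BJ)/def2-SVP in the gas phase, the energies are given in electronic energy and a barrier is counted from the separated molecules, unless something else is named. The climb to the saddle point comes out as a 2.7 kcal/mol barrier at ωB97M-V/def2-TZVP//B3LYP-D3(BJ)/def2-SVP in the gas phase, in electronic energy, above the complex of the two partners. Next comes a -4.7 kcal/mol barrier at ωB97M-V/def2-TZVP//B3LYP-D3(BJ)/def2-SVP in the gas phase, in electronic energy, above the separated molecules. The blind forecast of 11.0 kcal/mol for the barrier in electronic energy above the separated molecules at ωB97M-V/def2-TZVP//B3LYP-D3(BJ)/def2-SVP in the gas phase proved 15.7 kcal/mol too high. The minus sign means that the saddle point lies below the separated molecules, which first bind to a complex 7.4 kcal/mol below them. For the whole step, the computed figure is a reaction energy of -87.7 kcal/mol at ωB97M-V/def2-TZVP//B3LYP-D3(BJ)/def2-SVP in the gas phase, in electronic energy, between the separate, relaxed molecules of the two sides.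

Turning to the geometry, the optimised structure has C2-C4 at 2.44 Å at the transition state. The forecast of 2.25 Å for C2-C4 proved 0.19 Å too short. The other forming bond appears as C8-C5 at 2.70 Å. The forecast of 2.45 Å for C8-C5 proved 0.25 Å too short. The product has C8-C5 at 1.52 Å at the product end of the path and C2-C4 at 1.51 Å.

What does it cost to bring the partners into this geometry? The electronic distortion energy of partner A at B3LYP-D3(BJ)/def2-SVP in the gas phase, 3.2 kcal/mol, is smaller than that of partner B, 6.0 kcal/mol. Against this cost stands an electronic interaction energy of -16.3 kcal/mol between the two distorted partners at the transition state at B3LYP-D3(BJ)/def2-SVP in the gas phase.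

The last question is how far the bonds have come, and here charges are IAO charges and bond orders are Wiberg bond orders in the IAO basis, at B3LYP-D3(BJ)/def2-SVP. The forming bonds appear as C8-C5 with a bond order of 0.13 at the transition state and C2-C4 with a bond order of 0.19. The bonds within partner A and partner B appear as C8-N7 with a bond order of 1.29, N7-C2 with a bond order of 1.35 and C5-C4 with a bond order of 2.56. C8-C5 stands at 12% of its change in bond order, and C2-C4 stands at 17% of its change in bond order. The two forming bonds have made 15% of their change in bond order on average, and the structure has a synchronicity of 0.84 at the transition state. On the place of the saddle point along the path, the blind forecast that the transition state would be early holds: this is an early transition state.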